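The question asks which bonds change in the step `C[C@H:2]1[O:5][CH:9]=[C:8]1Oc1ccccc1>>C/[CH:2]=[C:8](\Oc1ccccc1)[CH:9]=[O:5]` and what barrier the calculation finds for it.

On the reactant side, C2 carries a methyl group and one hydrogen and is the one stereocentre of the molecule; C8 carries a phenoxy group, joined through its oxygen; C9 carries one hydrogen; and O5 carries no substituent. The step drawn here, read from left to right, is a four-electron ring opening of a 2H-oxete.

The reactant `C[C@H:2]1[O:5][CH:9]=[C:8]1Oc1ccccc1` holds a four-membered ring with one oxygen in it. Its members run from C2 to O5, on to C9, on to C8 and back to C2. C9 and C8 are joined by the double bond of the ring, which places the phenoxy group on an alkene carbon. C2 is the saturated carbon of the ring, bonded to O5 and to C8, and the methyl group on it stands next to the phenoxy group on C8.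

The one bond that breaks is O5-C2, and this opens the ring. The other three changes take place between atoms that stay bonded: O5-C9 rises to a double bond, C8-C2 rises to a double bond, and C9-C8 drops to a single bond. The bond from C8 to the phenoxy oxygen stays in place.

The product `C/[CH:2]=[C:8](\Oc1ccccc1)[CH:9]=[O:5]` is an open chain with an aldehyde group at C9 and an alkene between C8 and C2. As drawn, the methyl group on C2 and the phenoxy group on C8 stand on the same side of that alkene.

Electronic energies in the gas phase, barriers from the reactant at its lowest located minimum; both levels on geometries from B3LYP-D3(BJ)/def2-SVP. -1.1 kcal/mol: by so much this step's barrier moves from B3LYP/def2-SVP, 24.6 kcal/mol, to B3LYP-D3(BJ)/def2-SVP, 23.5 kcal/mol. The class's own record, 206 steps computed alike: a median move of -0.5 kcal/mol, eight of ten from -0.9 kcal/mol to 0.0 kcal/mol: this step lies under the lower end of that span. A small median move, -0.5 kcal/mol: on a next step of this class computed alike allow for 0.5 kcal/mol around the barrier at B3LYP/def2-SVP with the median added: so near the sum came to the barrier at B3LYP-D3(BJ)/def2-SVP in eight of ten or more of these steps. For this step the sum is 24.1 kcal/mol and the barrier at B3LYP-D3(BJ)/def2-SVP 23.5 kcal/mol: 0.6 kcal/mol apart, outside the allowance.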